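Notes for later, on what "the barrier" means for one saddle point. Start with the ring of atoms in which the bonds change, and with the reaction that closes it: `C/[CH:9]=[CH:3]/[CH:8]=[CH:4]/Cl.Clc1ccccc1[CH:7]=[O:2]>>C[C@H:9]1[CH:3]=[CH:8][C@@H:4](Cl)[C@H:7](c2ccccc2Cl)[O:2]1`. Six atoms make up that ring: C9, C3, C8 and C4 of the chain, C7 and O2 of the carbonyl group. C9 carries the methyl group, C4 the chlorine, C7 the chlorophenyl ring. Two bonds form, C4-C7 and C9-O2. C8-C3 rises to a double bond, while C4-C8, C3-C9 and C7-O2 each drop to a single bond. The transition state on this path is exo.

The step drawn here, read from left to right, is a hetero-Diels-Alder reaction of a diene with a heterodienophile.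

What I want to pin down looks like one number, and it splits at once. How high is this saddle point? In which kind of energy do I quote it, and from which zero do I count it? How far apart do the quoted values lie?

Convention for these notes: unless the sentence names something else, read every energy as electronic energy at ωB97M-V/def2-TZVP on geometries from B3LYP-D3(BJ)/def2-SVP in the gas phase and every barrier as measured from the separated molecules. The bare electronic energy is the anchor, and the calculation gives a barrier of 24.1 kcal/mol above the separated molecules, in electronic energy at ωB97M-V/def2-TZVP//B3LYP-D3(BJ)/def2-SVP in the gas phase. Zero-point energy is the next term on the list, and with it the step has a barrier of 25.7 kcal/mol above the separated molecules, in electronic energy with zero-point energy at ωB97M-V/def2-TZVP//B3LYP-D3(BJ)/def2-SVP in the gas phase. Enthalpy comes next, with a barrier of 24.9 kcal/mol above the separated molecules, in enthalpy at ωB97M-V/def2-TZVP//B3LYP-D3(BJ)/def2-SVP in the gas phase.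

The free energy of activation is the Gibbs energy difference between the transition state and the starting point of the count, which is the enthalpy difference minus temperature times the entropy difference. The harmonic treatment yields a barrier of 39.4 kcal/mol above the separated molecules, in free energy (harmonic, 1 atm) at ωB97M-V/def2-TZVP//B3LYP-D3(BJ)/def2-SVP in the gas phase. Switching the standard state and keeping that treatment yields a barrier of 37.5 kcal/mol above the separated molecules, in free energy (harmonic, 1 M) at ωB97M-V/def2-TZVP//B3LYP-D3(BJ)/def2-SVP in the gas phase. Treating the low modes after Grimme brings a barrier of 40.4 kcal/mol above the separated molecules, in free energy (low modes after Grimme, 1 atm) at ωB97M-V/def2-TZVP//B3LYP-D3(BJ)/def2-SVP in the gas phase. With the other standard state, that treatment brings a barrier of 38.5 kcal/mol above the separated molecules, in free energy (low modes after Grimme, 1 M) at ωB97M-V/def2-TZVP//B3LYP-D3(BJ)/def2-SVP in the gas phase.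

Up to here every value starts from the separated molecules. Where does the count stand once the two partners sit together as a complex? From that complex the step has a barrier of 28.0 kcal/mol above the complex of the two partners, in electronic energy at ωB97M-V/def2-TZVP//B3LYP-D3(BJ)/def2-SVP in the gas phase. The free energy from the same complex stands at a barrier of 31.9 kcal/mol above the complex of the two partners, in free energy (harmonic, 1 atm) at ωB97M-V/def2-TZVP//B3LYP-D3(BJ)/def2-SVP in the gas phase. Counted from the complex of the two partners the barrier in electronic energy at B3LYP-D3(BJ)/def2-SVP in the gas phase is 6.3 kcal/mol higher than counted from the separated molecules. The depth of the complex is no sharp number here: in a double-zeta basis close partners borrow each other's basis functions, and that lowers both the complex and the transition state by a few kcal/mol against the separated molecules.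

Where does the step lead once the ring has closed? The path has a reaction energy that comes to -16.3 kcal/mol between the minima at the two ends of the path, in electronic energy at B3LYP-D3(BJ)/def2-SVP in the gas phase. The step has a reaction energy that comes to -21.8 kcal/mol between the minima at the two ends of the path, in electronic energy at ωB97M-V/def2-TZVP//B3LYP-D3(BJ)/def2-SVP in the gas phase.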